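`C/[CH:5]=[CH:9]/C(=[OH+])/[CH:4]=[CH:1]/F`

Nothing here is taken on trust, so the drawing comes first. C5 carries a methyl group and one hydrogen; C1 carries a fluorine atom and one hydrogen. C5 is double-bonded to C9, and C1 is double-bonded to C4. C9 and C4 both sit on the central carbon, which is double-bonded to an oxygen bearing one hydrogen and the formal positive charge.

The reaction as drawn is `C/[CH:5]=[CH:9]/C(=[OH+])/[CH:4]=[CH:1]/F>>C[C@H:5]1[CH+:9]C(O)=[CH:4][C@@H:1]1F`.

The step drawn here, read from left to right, is a Nazarov cyclisation.

Now the right-hand side, atom by atom. One new bond appears, C5-C1. C5-C9 drops to a single bond, and C4-C1 drops to a single bond. The central carbon has a double bond to C4 and a single bond to an oxygen that keeps its hydrogen, and the formal positive charge stands on C9. The methyl group stays on C5 and the fluorine atom stays on C1. The product holds a five-membered ring.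

A drawing proves connections and formal charges, and that is all it proves. The calculation has to supply the rest.

Energies are given in electronic energy at B3LYP-D3(BJ)/def2-SVP in the gas phase, unless something else is named, and a barrier is counted from the minimum at the reactant end of the path. By bond order is meant the Wiberg bond order in the IAO basis.

The pair to watch is C5 and C1, the two atoms that have to meet. Take C5-C1 at a point on the climb: how long is it, and where does the energy stand? 25% into the stretch of the path in which the bonds change, the electronic energy at B3LYP-D3(BJ)/def2-SVP in the gas phase stands at 12.8 kcal/mol above the minimum at the reactant end of the path; C5-C1 is 2.50 Å long (bond order 0.11).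

How high is the top of this path? The path shows a barrier of 23.3 kcal/mol in electronic energy above the minimum at the reactant end of the path at B3LYP-D3(BJ)/def2-SVP in the gas phase. Beside it stands a barrier of 21.3 kcal/mol in electronic energy above the minimum at the reactant end of the path at ωB97M-V/def2-TZVP//B3LYP-D3(BJ)/def2-SVP in the gas phase.

The path runs in one stage.

Where does the transition state lie? The transition state comes at 73% of the stretch of the path in which the bonds change.

And judged by the bonds, what kind of transition state is it? Judged by how far the bond change has come at the transition state, 53% (under 40% early, over 60% late), the transition state is central; the per cent of the stretch says where it lies on the way, which is another measure.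

A sceptic wants the new bond itself pinned down. At what point is C5-C1 half changed? C5-C1 is half changed at 72% of the stretch of the path in which the bonds change.

What do C5 and C1 show at the top, in distance and in bond order? 73% into the stretch of the path in which the bonds change, the electronic energy at B3LYP-D3(BJ)/def2-SVP in the gas phase stands at 23.3 kcal/mol above the minimum at the reactant end of the path; C5-C1 is 1.95 Å long (bond order 0.49).

At 73% of that stretch the path is not yet at its end: the energy there lies 6.8 kcal/mol above the minimum at the product end of the path. The step as a whole carries a 16.5 kcal/mol reaction energy in electronic energy between the minima at the two ends of the path at B3LYP-D3(BJ)/def2-SVP in the gas phase.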